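Looking at `c1ccc([C@H]2C(C(C)=O)=C(NC(SCC(=O)c3ccccc3)=C2[C:8]#[CH:6])C)s1.[N:3](c1ccc(OC)cc1)=[N+:5]=[N-:9]>>C1(=C(C)NC(SCC(c2ccccc2)=O)=C([C@H]1c1sccc1)[c:8]1[cH:6][n:3](-c2ccc(cc2)OC)[n:5][n:9]1)C(=O)C`, the forecaster reasoned that both new bonds would form in a single step with no metal involved. As drawn, the step is a cycloaddition of an azide to a terminal alkyne that gives the 1,4-triazole. The forecaster saw the structures, the changing bonds, the method and the questions, but no number. As drawn, C6 is the terminal alkyne carbon and C8 is the internal one, joined to the ring of the substrate. N3 carries the anisyl ring and N9 is the end nitrogen of the azide. In the product C6-N3 and C8-N9 are new bonds, and a triazole ring stands in place of the alkyne and the azide.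

The forecaster judged that the main cost of the barrier would be bending the azide and bending the alkyne. It reasoned that this cost should depend little on the substituents. It expected only modest help from conjugation with the ring and its sulfur and nitrogen donors. It expected the para-methoxy group to change little. It pictured the large substrate gaining some contact with the anisyl ring at the transition state. That contact should bring the barrier a little below that of small model pairs.

For the lengths, the forecaster expected slightly uneven bonding. The terminal carbon C6 should approach closely. The internal carbon C8 should stay farther out because it would carry the ring next to the thienyl-bearing stereocentre. The forecaster reasoned that N3 would have the larger frontier orbital coefficient, and it thought that this also favoured closer bonding at that end. C6-N3 was expected to be shorter than C8-N9 at the saddle.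

Now the height of the climb. The neural network potential OrbMol v2 gave both geometries and energies. The potential imitates ωB97M-V with def2-TZVPD. A small network trained on like steps at the potential's target DFT level corrected both geometries and energies. Counting starts at the separated molecules, with gas-phase electronic energy. The two reactants face a barrier that comes to 15.6 kcal/mol. The blind forecast of 18.0 kcal/mol for the barrier proved 2.4 kcal/mol too high. The whole step carries a reaction energy that comes to -74.6 kcal/mol between the separated, relaxed molecules of the two sides. The path was followed from one initial conformer.

Next come the bonds at the transition state. GFN2-xTB supplied charges and Wiberg bond orders. For the terminal carbon, the transition state shows C6-N3 of length 2.09 Å in the transition state. The forecast of 2.12 Å for C6-N3 turned out 0.03 Å too long. That same picture carries a bond order of 0.27 for C6-N3, and the product has C6-N3 measuring 1.35 Å at the product end of the path. The alkyne and the azide themselves carry a bond order of 2.50 for C6-C8 in the transition structure, a bond order of 1.42 for N3-N5 and a bond order of 2.12 for N5-N9. At the internal carbon, the saddle point has a bond order of 0.23 for C8-N9, and the product has a C8-N9 distance of 1.37 Å at the product end of the path. C6-N3 in the transition state, 2.09 Å, is shorter than C8-N9, 2.21 Å. The blind forecast of 2.24 Å for C8-N9 at the saddle point ended up 0.03 Å too long.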